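`C[C:5]#[N+:7][O-:4].CC(C)/[CH:2]=[CH:8]/[N+](=O)[O-]`

As drawn, the reacting carbon C5 of `C[C:5]#[N+:7][O-:4]` carries a methyl group, and the two reacting carbons of `CC(C)/[CH:2]=[CH:8]/[N+](=O)[O-]` carry one substituent each: an isopropyl group on C2 and a nitro group on C8. Each of these two alkene carbons also holds one hydrogen, and the isopropyl and nitro groups stand on opposite sides of the C2-C8 double bond. The first molecule is acetonitrile oxide, an unbranched chain of C5, N7 and O4 behind its methyl group, with a triple bond between C5 and N7, a formal positive charge on N7 and a formal negative charge on O4. The second molecule is an alkene, and neither its isopropyl group nor its nitro group contains a reacting atom.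

Two bonds form in this step: C5-C2 joins the carbon end of the chain to the carbon bearing the isopropyl group, and O4-C8 joins the oxygen end to the carbon bearing the nitro group. C2-C8 drops to a single bond. C5-N7, drawn triple in the reactant, is drawn double in the product. At the transition state the reacting atoms form a ring of five atoms.

The product is `CC(C)[C@@H:2]1[C:5](C)=[N:7][O:4][C@H:8]1[N+](=O)[O-]`. It holds a ring of five atoms, three carbons, one nitrogen and one oxygen, running C5, N7, O4, C8, C2 and back to C5. The formal charges on N7 and O4 are gone as drawn. The methyl group stays on C5, the isopropyl group stays on C2, and the nitro group stays on C8, which is also bonded to the ring oxygen O4. C2 and C8 each keep one hydrogen, and the drawn product specifies the configuration at both.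

For this reaction's class there is a card, counted over 40 reactions that we computed ourselves; as drawn, each is a 1,3-dipolar cycloaddition of a nitrile oxide to an alkene, and each has a path that joins its two ends; all of them pair a nitrile oxide with an (E)-1,2-disubstituted alkene, and have 10 to 12 non-hydrogen atoms in all. A barrier counts from the separated molecules; all energies are electronic, at ωB97M-V/def2-TZVP//B3LYP-D3(BJ)/def2-SVP in the gas phase. The card's median barrier is 12.3 kcal/mol, and eight of ten of its barriers lie between 8.7 kcal/mol and 15.9 kcal/mol. With each member left out in turn, the median of the others misses its barrier by 3.2 kcal/mol on the mean and comes within two kcal/mol for 22% of them. This reaction's own estimate, made without it, is 11.7 kcal/mol. Computed for this reaction itself, the barrier is 12.8 kcal/mol. Among the card's barriers this one lies inside the span that holds eight of ten. At 1.1 kcal/mol too low, the estimate's miss is smaller than the card's mean error of 3.2 kcal/mol. At the saddle point, for C5-C2 eight of ten of the card's reactions have 2.09 Å to 2.25 Å, the card estimates 2.19 Å, and the calculation gives 2.12 Å; for O4-C8 eight of ten of the card's reactions have 2.24 Å to 2.38 Å, the card estimates 2.31 Å, and the calculation gives 2.31 Å. By how far its bonds have changed, this is an early transition state.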